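Which bonds have to be made and broken here? Read the atom labels in the reaction as drawn: `FC(F)(F)[C:8]#[N+:3][S-:2].COC(=O)[C:5]#[C:4]C(F)(F)F>>COC(=O)[c:5]1[s:2][n:3][c:8](C(F)(F)F)[c:4]1C(F)(F)F`. The step drawn here, read from left to right, is a 1,3-dipolar cycloaddition of a nitrile sulfide to an alkyne. The bonds to make are C8-C4 and S2-C5, and the drawing shows none that has to break. Two further bonds change their drawn form: C8-N3 and C4-C5 each stand as triple bonds in the reactants and as ring bonds in the product.

What are the two molecules? The nitrile sulfide `FC(F)(F)[C:8]#[N+:3][S-:2]` is a short chain: C8 is triply bonded to N3, and N3 is bonded to S2. Its formal charges sit at one end of that chain, plus on N3 and minus on S2. C8 has one other neighbour, the carbon of a trifluoromethyl group. The two ends of the chain, C8 and S2, are the atoms that take up the new bonds.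

And the alkyne? In `COC(=O)[C:5]#[C:4]C(F)(F)F`, C4 and C5 are the two triply bonded carbons, and neither bears hydrogen. C5 carries a methyl ester group through its carbonyl carbon, and C4 carries a second trifluoromethyl group. Which end of the alkyne meets which end of the nitrile sulfide? The labels tell you: C4 bonds to C8, and C5 bonds to S2.

What is new in the product `COC(=O)[c:5]1[s:2][n:3][c:8](C(F)(F)F)[c:4]1C(F)(F)F`? It is a neutral five-membered ring of S2, N3, C8, C4 and C5, with the formal charges gone. The ester group stands on C5, next to the sulfur, and the two trifluoromethyl groups stand on the neighbouring ring carbons C4 and C8.

The geometries come from B3LYP-D3(BJ)/def2-SVP; the barriers, electronic energies in the gas phase, count from the complex of the two partners. From the separated molecules this step's barrier at B3LYP-D3(BJ)/def2-SVP reads 0.7 kcal/mol; they first bind to a complex 5.6 kcal/mol below them, and from that complex the barriers here are counted. One caution: in a basis of this size each partner borrows the other's basis functions once the two are close, which lowers the complex and the transition state by a few kcal/mol against the separated molecules (basis-set superposition). This step's barrier reads 6.3 kcal/mol at B3LYP-D3(BJ)/def2-SVP and 7.0 kcal/mol at B3LYP-D3(BJ)/def2-TZVP, a move by +0.7 kcal/mol. Its class, 363 steps computed alike, has a median of +0.5 kcal/mol for that change, with eight of ten from -0.4 kcal/mol to +1.0 kcal/mol: this step lies inside that span. A small median move, +0.5 kcal/mol: what counts on a next step of this class computed alike is the allowance, 0.9 kcal/mol around the barrier at B3LYP-D3(BJ)/def2-SVP with the median added: it held in eight of ten or more of these steps. This step's own sum, 6.8 kcal/mol, misses its barrier at B3LYP-D3(BJ)/def2-TZVP by 0.2 kcal/mol: within the allowance; without the median added the miss is 0.7 kcal/mol; this step is itself among the 363 steps counted.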